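`CC[C:9]#[N+:1][N-:2]C.N#CC[N:6]=[CH2:7]`

Ring to watch: five atoms, C9, N1, N2, C7 and N6, in the step as drawn, `CC[C:9]#[N+:1][N-:2]C.N#CC[N:6]=[CH2:7]>>CC[C:9]1=[N:1][N:2](C)[CH2:7][N:6]1CC#N`.

The step drawn here, read from left to right, is a 1,3-dipolar cycloaddition of a nitrile imine to an imine.

Left side, the nitrile imine `CC[C:9]#[N+:1][N-:2]C`: a chain of three reacting atoms, C9, N1 and N2. C9 carries an ethyl group and is joined to N1 by a triple bond. N1 has the formal plus charge; N2 has the formal minus charge and carries a methyl group. Left side, the imine `N#CC[N:6]=[CH2:7]`: N6 and C7 are joined by a double bond, C7 is a methylene end, and N6 carries a cyanomethyl group.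

Right side, one molecule, `CC[C:9]1=[N:1][N:2](C)[CH2:7][N:6]1CC#N`: a five-membered ring of two carbons and three nitrogens. Two bonds form. C9-N6 joins the ethyl-bearing carbon of the nitrile imine to the cyanomethyl-bearing nitrogen of the imine, and N2-C7 joins the methyl-bearing nitrogen to the methylene end. No bond is gone outright. N6-C7 drops to a single bond. C9-N1, triple on the left, is drawn double on the right. Neither N1 nor N2 has a formal charge on the right.

A reaction energy here is the product side's energy less the reactant side's, taken between the separate, relaxed molecules of the two sides; a single level serves throughout, B3LYP-D3(BJ)/def2-SVP in the gas phase, for geometries and harmonic frequencies too; throughout this class two molecules become one; 298.15 K, every species an ideal gas at 1 atm.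

This step's reaction energy: -65.3 kcal/mol in electronic energy, -45.3 kcal/mol in free energy; the correction is +20.0 kcal/mol.

The entropy term alone comes to +16.1 kcal/mol: the product is one molecule where two moved and turned freely, and that motion is now vibration; the rest of the correction, +3.9 kcal/mol, is zero-point energy and thermal enthalpy.

For the 22,021 computed steps of whatever class in which two molecules become one, the largest with 28 non-hydrogen atoms, the median of the corrections is +18.1 kcal/mol and four in five fall between +16.1 kcal/mol and +19.7 kcal/mol; for a similar step of a class not counted here: add 18.1 kcal/mol to its electronic reaction energy; margin 2.0 kcal/mol. That margin comes from the classes counted, most of them cycloadditions, and does not hold for every class: many steps that join two molecules add only about 15 kcal/mol.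

Counting this class alone, 49 steps give a median correction of +19.2 kcal/mol, four in five between +18.1 kcal/mol and +20.5 kcal/mol; this step's own correction lies inside that range.

For a further step of the class: add 19.2 kcal/mol to its electronic reaction energy to obtain the one in free energy; margin 1.3 kcal/mol, as far as that range reaches from the median; a margin here is on the correction alone, not on the reaction energy's own accuracy.

For this step the count of molecules alone leads to -47.2 kcal/mol, the calculation to -45.3 kcal/mol: a gap of 1.9 kcal/mol, inside the count's margin of 2.0 kcal/mol.

The class's rule on this step: -65.3 kcal/mol plus 19.2 kcal/mol gives -46.1 kcal/mol, 0.8 kcal/mol from the computed -45.3 kcal/mol, inside the class's margin of 1.3 kcal/mol; of the two the class's rule lands nearer.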